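`COC(=O)[C:5]1=[C:2](C)[CH2:8][S@@:3](=O)[O:9][CH2:6]1>>COC(=O)[C:5]([C:2](C)=[CH2:8])=[CH2:6].O=[S:3]=[O:9]`

`C[C:2]1=[C:5](C2CCC2)[CH2:6][O:9][S@:3](=O)[CH2:8]1>>C[C:2]([C:5](C1CCC1)=[CH2:6])=[CH2:8].O=[S:3]=[O:9]`

The pair shown is made of two reactions of a single class: each time, from left to right as drawn, a retro-hetero-Diels-Alder loss of sulfur dioxide from a sultine to a diene.

Both left-hand sides hold the same six-membered sultine ring, closed through C2, C5, C6, O9, S3 and C8 in that sequence, with a double bond between C2 and C5 and a second oxygen on S3 outside the ring. Both right-hand sides hold two separate molecules: an open-chain diene with the carbon chain C6, C5, C2, C8, and sulfur dioxide, which is made up of S3, O9 and that second oxygen. C8-S3 and C6-O9 are lost, and the ring is gone with them. C5-C6 and C8-C2 each rise to a double bond, at the two ends of the diene. O9-S3 rises to a double bond in sulfur dioxide. C2-C5 drops to a single bond, the central link of the diene. One group differs between the two reactions. The methoxycarbonyl member has a methoxycarbonyl group on C5, attached through its carbonyl carbon; the cyclobutyl member has a cyclobutyl ring on C5, attached through one ring carbon. On both sides the group therefore sits on an atom whose bonds change: C5 is bonded to C2 and C6, and lies two bonds from C8.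

The four numbers rest on the structures optimised at B3LYP-D3(BJ)/def2-SVP; only the level changes; the reaction energies stay electronic and in the gas phase; lower means further towards the negative; at 1.0 kcal/mol or less apart, two reaction energies are too close to call; right-hand side less left-hand side, taken between the separate, relaxed molecules of the two sides: that is either member's reaction energy. The methoxycarbonyl member's reaction energy at B3LYP-D3(BJ)/def2-SVP amounts to 16.9 kcal/mol, the cyclobutyl member's to 15.3 kcal/mol; the difference comes to 1.6 kcal/mol, and the lower value belongs to the cyclobutyl member. Taken at ωB97M-V/def2-TZVP, the reaction energy is 9.9 kcal/mol in the methoxycarbonyl member's case and 8.6 kcal/mol in the cyclobutyl member's; the cyclobutyl member's reaction energy is the lower of the two, by 1.3 kcal/mol. The difference, the cyclobutyl member's reaction energy less the methoxycarbonyl member's, is what a formal exchange would cost or give: the cyclobutyl member's reaction forwards together with the methoxycarbonyl member's backwards. The step from B3LYP-D3(BJ)/def2-SVP to ωB97M-V/def2-TZVP changes the reaction energy of the methoxycarbonyl member by -7.0 kcal/mol and that of the cyclobutyl member by -6.7 kcal/mol; the difference was -1.6 kcal/mol and becomes -1.3 kcal/mol: a change of 0.3 kcal/mol. Within the class (306 counted pairs from 266 reactions), a pair's difference changes by a median of 0.4 kcal/mol, against 5.8 kcal/mol for a reaction energy alone, both as sizes; in eight pairs out of ten the change is 1.4 kcal/mol or less; a lower member can be named at B3LYP-D3(BJ)/def2-SVP in 159 pairs: at ωB97M-V/def2-TZVP the same member is lower in 123, the other in none, and the call is too close in 36; this pair is one of the pairs counted for the class. For a pair of the class that was not counted, take the difference as it stands at B3LYP-D3(BJ)/def2-SVP and use that value at ωB97M-V/def2-TZVP: eight pairs out of ten stay within 1.4 kcal/mol; in 123 of the 159 ranked pairs the lower member stays the same; a difference changes by 0.4 kcal/mol in the median, a reaction energy on its own shifts by 5.8 kcal/mol: at least twice as much; the counts compare one setting with the other and give no verdict on either level. The rule, applied to this pair, misses by 0.3 kcal/mol, within the 1.4 kcal/mol allowed; the ranking is the same both times: the cyclobutyl member lies lower at B3LYP-D3(BJ)/def2-SVP and at ωB97M-V/def2-TZVP.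

How often such an estimate holds was counted on some computed cases of the class; for further cases it may hold less often.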